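`C#[C:3][O:5]C(C)(C)C.[O:9]=[CH2:1]`

Around the reacting atoms the drawing shows this: C3 is an alkyne carbon with a tert-butyl ether oxygen, O5, on it, and C1 carries two hydrogens beside its double bond to O9: `C#[C:3][O:5]C(C)(C)C.[O:9]=[CH2:1]>>C#[C:3][O:9][CH2:1][O:5]C(C)(C)C`. In this step two carbon-oxygen bonds form, a carbon-oxygen bond breaks and a carbon-oxygen double bond becomes a single bond; the steps of its class, steps that start from two molecules, taken from a public data set and computed anew, all share this pattern of bonds between the same elements. Of a structure only the changing bonds, and which of them have an atom in common, decide on membership; 10 non-hydrogen atoms is the largest member's size. The ether `C#[C:3][O:5]C(C)(C)C` is tert-butyl ethynyl ether: the triple bond runs from C3 to an end carbon holding one hydrogen, and O5 is joined to the quaternary carbon of the tert-butyl group, which bears three methyl groups. The other molecule, `[CH2:1]=[O:9]`, is formaldehyde, with O9 as its carbonyl oxygen and C1 as its carbonyl carbon. Neither molecule contains a ring, and neither bears a formal charge. Each oxygen changes partners: O5-C3 breaks, C1-O5 forms, O9-C3 forms, and C1-O9 drops to a single bond. At the saddle point C1, O5, C3 and O9 form a ring of four atoms. In the product `C#[C:3][O:9][CH2:1][O:5]C(C)(C)C`, C3 now bears O9, C1 is a methylene carbon between two oxygens, and O5 joins C1 to the tert-butyl group. Electronic energies in the gas phase, barriers from the separated molecules; both levels on geometries from B3LYP-D3(BJ)/def2-SVP. The barrier of this step: 52.7 kcal/mol at B3LYP-D3(BJ)/def2-SVP; 54.8 kcal/mol at ωB97M-V/def2-TZVP; the move, +2.1 kcal/mol. The class's own record, 102 steps computed alike: a median move of +2.9 kcal/mol, eight of ten from +1.4 kcal/mol to +4.6 kcal/mol: this step lies inside that span. For a next step computed alike expect the barrier at ωB97M-V/def2-TZVP within 1.7 kcal/mol of its barrier at B3LYP-D3(BJ)/def2-SVP plus the class's median: in the class itself that held for eight of ten or more of the steps. This step's own barriers, 52.7 kcal/mol at B3LYP-D3(BJ)/def2-SVP and 54.8 kcal/mol at ωB97M-V/def2-TZVP, differ by 2.1 kcal/mol; with the median added the sum reads 55.6 kcal/mol and misses by 0.8 kcal/mol: within the allowance. This step is one of the 102 steps counted.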